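`Fc1cc(F)cc([C:4]2=[CH:6][CH:2]=[CH:7][C@@H:1]2[SiH3:3])c1`

Notes for later, on one silyl migration. The skeleton is a five-membered carbon ring with two substituents on it. The silyl group sits on C1, and C1 also carries a hydrogen, so it is the one saturated carbon of the ring. Right next to C1 stands C4, which carries the aryl ring, and the two fluorines on that aryl ring are both meta to its link to C4. On the other side of C1 stands C7, a plain ring carbon with one hydrogen. Then C2 and C6 close the ring back to C4, each with one hydrogen.

The step as drawn, with labels on the reacting atoms: `Fc1cc(F)cc([C:4]2=[CH:6][CH:2]=[CH:7][C@@H:1]2[SiH3:3])c1>>Fc1cc(F)cc([C:4]2=[CH:1][C@@H:7]([SiH3:3])[CH:2]=[CH:6]2)c1`.

As drawn, from left to right, this step is a [1,5]-sigmatropic shift of a silyl group around a cyclopentadiene ring.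

Now compare the two sides atom by atom. Si3-C1 breaks and Si3-C7 forms. In the reactant the ring double bonds are C6-C4 and C7-C2. In the product they are C1-C4 and C2-C6. So C1-C4 rises to a double bond and C2-C6 rises to a double bond, while C6-C4 drops to a single bond and C7-C2 drops to a single bond. The saturated ring carbon of the product is C7, which now bears the silyl group and a hydrogen. The aryl ring stays on C4, the ring stays closed, and the same atoms appear on both sides.

From the structures alone one would expect a single stage. The forecaster reasoned that the silicon would bridge C1 and C7 in the transition state. It reasoned that the departing bond would stretch as the arriving bond shortened, with neither ahead of the other. The forecaster thought that silicon would stabilise this bridged arrangement with its low-lying empty orbitals and its long polarisable bonds. The forecaster guessed a definite figure for the barrier from this picture. The forecaster reasoned that the product would be somewhat more stable than the reactant, with the aryl group at the end of a conjugated diene, but this reasoning was mistaken: the aryl group is at the end of the diene in the reactant, and on an inner carbon of the diene in the product. That supposed stability should pull the transition state toward the reactant side, and the forecaster concluded that the transition state would be early.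

Four questions to carry along the path. How high is the climb? Where does the transition state lie? How do the two silicon bonds stand against each other? How many stages does the path have?

Energies are given in electronic energy at B3LYP-D3(BJ)/def2-SVP in the gas phase, unless something else is named, and a barrier is counted from the minimum at the reactant end of the path. For the bonds, by bond order is meant the Wiberg bond order in the IAO basis, by charge the IAO charge.

The place to stop in the calculation is the top of the climb, and the things to look at there are the two contacts of Si3, one to C1 and one to C7. 44% into the stretch of the path in which the bonds change, the electronic energy at B3LYP-D3(BJ)/def2-SVP in the gas phase stands at 14.5 kcal/mol above the minimum at the reactant end of the path; Si3-C7 is 2.14 Å long (bond order 0.44), Si3-C1 is 2.16 Å long (0.42).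

The height of that point comes out as a barrier of 14.5 kcal/mol in electronic energy above the minimum at the reactant end of the path at B3LYP-D3(BJ)/def2-SVP in the gas phase. Right beside it stands a barrier of 12.4 kcal/mol in electronic energy above the minimum at the reactant end of the path at ωB97M-V/def2-TZVP//B3LYP-D3(BJ)/def2-SVP in the gas phase. Now the height: the blind forecast of 14.0 kcal/mol for the barrier in electronic energy above the minimum at the reactant end of the path at B3LYP-D3(BJ)/def2-SVP in the gas phase was 0.5 kcal/mol too low, which counts as a hit.

Next, the place of the saddle point on the path. The transition state comes at 44% of the stretch of the path in which the bonds change. The blind forecast that the transition state would be early does not hold: judged by how far the bond changes have come, the transition state is central.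

Then the two silicon bonds against each other, each taken at its own midpoint. Si3-C7 is half changed at 43% of the stretch of the path in which the bonds change, and Si3-C1 is half changed at 44% of that stretch. The blind forecast that the two bonds would change together along the path is left without a verdict here.

Does the profile hold any intermediate anywhere along it? The forecast that the path would run in one stage holds: the path has a single stage.

The same two contacts of Si3 are worth one more look, at the closing edge of the stretch. 99% into the stretch of the path in which the bonds change, the electronic energy at B3LYP-D3(BJ)/def2-SVP in the gas phase stands at 4.7 kcal/mol above the minimum at the reactant end of the path; Si3-C7 is 1.95 Å long (bond order 0.77), Si3-C1 is 2.59 Å long (0.07).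

At 99% of that stretch the path is not yet at its end: the energy there lies 2.9 kcal/mol above the minimum at the product end of the path. The step as a whole has a reaction energy in electronic energy between the minima at the two ends of the path at B3LYP-D3(BJ)/def2-SVP in the gas phase that comes to 1.8 kcal/mol.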